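`CN1[CH2:6][C:7](c2ccc([N+](=O)[O-])cc2)=[C:4](C)[CH2:8]1>>Cn1[cH:6][c:7](-c2ccc([N+](=O)[O-])cc2)[c:4](C)[cH:8]1.[H][H]`

`CN1[CH2:6][C:7](c2ccccc2F)=[C:4](C)[CH2:8]1>>Cn1[cH:6][c:7](-c2ccccc2F)[c:4](C)[cH:8]1.[H][H]`

One class holds both reactions shown: taken from left to right as drawn, either one is a loss of dihydrogen from a five-membered ring (a 1,4-elimination across the ring).

Same in the 4-nitrophenyl member and the 2-fluorophenyl member: the left-hand side is one molecule, a five-membered ring made of the ring nitrogen and four carbons, C6, C7, C4 and C8. The nitrogen carries a methyl group and C4 carries another. C6 and C8 are the two methylene carbons flanking the nitrogen, and C7 and C4 share the ring's one double bond. The right-hand side is two molecules: dihydrogen and a pyrrole ring in which C6 and C8 each bear one hydrogen.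

Bonds, for both members: H6-C6 breaks and C8-H8 breaks. H6-H8 forms, joining the hydrogen from C6 to the one from C8. In the ring as drawn on the right, C6-C7 rises to a double bond, C4-C8 rises to a double bond, and C7-C4 drops to a single bond.

The one changed group is the aryl group on C7. In the 4-nitrophenyl member it is a benzene ring with a nitro group para to the carbon bonded to C7. In the 2-fluorophenyl member it is a benzene ring with fluorine ortho to that carbon. On each side the aryl group stands on C7, an atom whose ring bonds change, and next to C6, the carbon that bears H6 on the left. C8 is further off. The nitro group and the fluorine stand further off still, out on the benzene ring.

Right-hand side less left-hand side, taken between the separate, relaxed molecules of the two sides: that is either member's reaction energy; the reaction energies compared come from the single level B3LYP-D3(BJ)/def2-SVP, for the gas phase; the four numbers rest on the structures optimised at B3LYP-D3(BJ)/def2-SVP, on which the harmonic frequencies are computed at the same level; lower means more negative or less positive, and a lower member is named only where the two differ by more than 1.0 kcal/mol; free energy is meant at 298.15 K, with each molecule as an ideal gas at 1 atm; two product molecules have more free motion than the one reactant had, and only the free energy counts that gain of entropy.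

For the reaction energy in electronic energy the calculation returns 5.0 kcal/mol for the 4-nitrophenyl member and 5.9 kcal/mol for the 2-fluorophenyl member; the two differ by 0.9 kcal/mol: too close to call.

In free energy the 4-nitrophenyl member shows a reaction energy of -9.7 kcal/mol, the 2-fluorophenyl member one of -8.6 kcal/mol: the 4-nitrophenyl member is lower in reaction energy by 1.1 kcal/mol.

Run the 2-fluorophenyl member's reaction forwards and the 4-nitrophenyl member's backwards, on paper: the energy of that exchange is the 2-fluorophenyl member's reaction energy less the 4-nitrophenyl member's.

The 4-nitrophenyl member's reaction energy shifts by -14.7 kcal/mol between electronic energy and free energy; the 2-fluorophenyl member's shifts by -14.5 kcal/mol; the difference reads +0.9 kcal/mol in electronic energy and +1.1 kcal/mol in free energy and so changes by 0.2 kcal/mol.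

For 213 pairs from 178 reactions of the class, one reaction energy shifts by 14.7 kcal/mol and a pair's difference by 0.2 kcal/mol (median sizes); in eight pairs out of ten the difference changes by 0.4 kcal/mol at most; 88 pairs can be ranked in electronic energy, and in free energy the ranking is unchanged in 74, reversed in none and lost, as too close, in 14; this pair was itself counted.

For one more pair from the class, the difference in electronic energy serves as the estimate in free energy, to within 0.4 kcal/mol eight times out of ten; the ranking is kept in 74 of 88 ranked pairs; single reaction energies are shifted at least twice as much, 14.7 kcal/mol against 0.2 kcal/mol in the median; the accuracy of the harmonic treatment is not what these counts test.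

This pair's own difference changes by 0.2 kcal/mol between the two settings, within the rule's 0.4 kcal/mol; the call is too close in electronic energy; in free energy the lower reaction energy belongs to the 4-nitrophenyl member.

How often such an estimate holds was counted on some computed cases of the class; for further cases it may hold less often.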